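`CC(C)(C)[C:9](=[O:6])[SiH3:7]>>CC(C)(C)[C:9][O:6][SiH3:7]`

`O=[N+]([O-])c1cccc([C:9](=[O:6])[SiH3:7])c1>>O=[N+]([O-])c1cccc([C:9][O:6][SiH3:7])c1`

As drawn, from left to right, either reaction is a 1,2-shift of silicon from carbon to oxygen in an acylsilane.

One group is swapped between the two structures: the tert-butyl group on C9 gives way to a 3-nitrophenyl ring. It stands directly on C9, an atom that loses a bond in the reaction, so the varied group is attached to a reacting atom itself. In the tert-butyl member the reactant is the acylsilane in which the carbonyl carbon C9 carries that tert-butyl group through its quaternary carbon. In the 3-nitrophenyl member C9 is attached to a carbon of a benzene ring, and the nitro group stands further off, meta to that ring carbon. In each reactant C9 has three neighbours: O6, joined by a double bond, Si7, which bears three hydrogens, and the varied group.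

The bond changes are the same for both members. Si7-O6 forms and Si7-C9 breaks, in the same step, and C9-O6 drops to a single bond. Each product is a carbene: C9 is left with two bonds, one to O6 and one to its tert-butyl or 3-nitrophenyl group. O6 bridges C9 and Si7, and the silyl group still carries its three hydrogens.

A barrier means, for both members, the height above the reactant at its lowest located minimum; both levels use one set of geometries, optimised at B3LYP-D3(BJ)/def2-SVP; the barriers are given in electronic energy, in the gas phase; no lower barrier is named where the two lie within 1.0 kcal/mol.

At B3LYP-D3(BJ)/def2-SVP the calculation gives 37.7 kcal/mol for the tert-butyl member and 36.3 kcal/mol for the 3-nitrophenyl member; between the two lies a gap of 1.4 kcal/mol, the 3-nitrophenyl member being the lower.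

The barriers at B3LYP-D3(BJ)/def2-TZVP are 33.8 kcal/mol for the tert-butyl member and 32.6 kcal/mol for the 3-nitrophenyl member; the gap is 1.2 kcal/mol, and the lower barrier is the 3-nitrophenyl member's.

From B3LYP-D3(BJ)/def2-SVP to B3LYP-D3(BJ)/def2-TZVP the tert-butyl member's barrier moves by -3.9 kcal/mol and the 3-nitrophenyl member's by -3.7 kcal/mol; the 3-nitrophenyl member's barrier less the tert-butyl member's makes a gap of -1.4 kcal/mol before the change and of -1.2 kcal/mol after, a move of 0.2 kcal/mol.

Over 98 counted pairs, made of 80 reactions of this class, 3.5 kcal/mol is the median size of a barrier's move and 0.2 kcal/mol that of a gap's; eight of ten gaps move by 0.5 kcal/mol or less; 60 of the pairs have a gap that is called at B3LYP-D3(BJ)/def2-SVP: at B3LYP-D3(BJ)/def2-TZVP the order is kept in 57 of these, turned round in none and too close to call in 3; this pair is among those counted.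

When a further pair of the class is taken up, carry the gap over from B3LYP-D3(BJ)/def2-SVP to B3LYP-D3(BJ)/def2-TZVP unchanged and allow 0.5 kcal/mol, which covers eight cases of ten; against a gap's 0.2 kcal/mol, a barrier's own median move is 3.5 kcal/mol: twice as much or more; none of these numbers says how accurate either level is.

This pair's gap moves by 0.2 kcal/mol, within the allowance of 0.5 kcal/mol; the 3-nitrophenyl member has the lower barrier at B3LYP-D3(BJ)/def2-SVP and at B3LYP-D3(BJ)/def2-TZVP alike: the order holds.

How often such an estimate holds was counted on some computed cases of the class; for further cases it may hold less often.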